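`C=C/[CH:9]=[N+:6](\C)[CH2-:3].c1cncc([C:2]#[CH:5])c1`

One position varies in this series of cycloadditions: the group on C2 of the alkyne. Five groups are tried there, 3-pyridyl, methoxymethyl, ethyl, 2-pyridyl and methylthio, and the discussion below is confined to this single step as computed for each.

For the 3-pyridyl member the step is drawn as `C=C/[CH:9]=[N+:6](\C)[CH2-:3].c1cncc([C:2]#[CH:5])c1>>C=C[C@H:9]1[N:6](C)[CH2:3][CH:5]=[C:2]1c1cccnc1`. The other reactant is the same in all five members, `C=C/[CH:9]=[N+:6](\C)[CH2-:3]`, a chain of three atoms, C9, N6 and C3, with a vinyl group on C9 and a methyl group on N6. N6 carries the formal positive charge and C3 the formal negative one. Two bonds form, C9-C2 and C3-C5, and the reacting atoms make a ring of five atoms at the transition state in every member. In the product, C9-N6 drops to a single bond, and C2 and C5 remain joined by a double bond within the new ring, where the triple bond of the alkyne stood.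

What differs is the alkyne alone. C5 carries a hydrogen throughout, and the varied group stands on C2, which is itself a reacting atom, the one that meets C9. By the atom bound to C2, the members fall into three groups. In `C#Cc1cccnc1` and `C#Cc1ccccn1` that atom is a ring carbon of a pyridine; the two differ in the place of the ring nitrogen, which is bonded to that carbon in the 2-pyridyl member, whereas in the 3-pyridyl member one carbon stands between them. In `C#CCOC` and `C#CCC` it is a methylene carbon, which bears an oxygen in the methoxymethyl member and a methyl group in the ethyl member. In `C#CSC` it is sulfur. How high is the barrier in each member, and which other quantity changes along with it?

For all that comes next, the level is ωB97M-V/def2-TZVP//B3LYP-D3(BJ)/def2-SVP in the gas phase and the energies are given in electronic energy, unless something else is named; a barrier is counted from the separated molecules. Beginning with one pair, the barrier in electronic energy above the separated molecules at ωB97M-V/def2-TZVP//B3LYP-D3(BJ)/def2-SVP in the gas phase for the 3-pyridyl member, -1.9 kcal/mol, and that for the methoxymethyl member, -1.5 kcal/mol, are about the same. In a second pair, the barrier in electronic energy above the separated molecules at ωB97M-V/def2-TZVP//B3LYP-D3(BJ)/def2-SVP in the gas phase for the 2-pyridyl member, -3.2 kcal/mol, and that for the methylthio member, -2.8 kcal/mol, are about the same. Of the five, the highest barrier in electronic energy above the separated molecules at ωB97M-V/def2-TZVP//B3LYP-D3(BJ)/def2-SVP in the gas phase in the series is 1.1 kcal/mol, for the ethyl member. The series spans a range of 4.3 kcal/mol between the lowest and the highest value of the barrier in electronic energy above the separated molecules at ωB97M-V/def2-TZVP//B3LYP-D3(BJ)/def2-SVP in the gas phase in the series.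

Now the reaction energies. In rising order of the reaction energy in electronic energy between the separate, relaxed molecules of the two sides at ωB97M-V/def2-TZVP//B3LYP-D3(BJ)/def2-SVP in the gas phase: the 2-pyridyl member, -86.4 kcal/mol, and the methylthio member, -85.9 kcal/mol, about the same; the methoxymethyl member, -84.7 kcal/mol; the 3-pyridyl member, -83.6 kcal/mol, and the ethyl member, -83.2 kcal/mol, about the same. Does the reaction energy go along with the barrier here?

Among the five members, in every pair that differs in both, the lower barrier in electronic energy above the separated molecules at ωB97M-V/def2-TZVP//B3LYP-D3(BJ)/def2-SVP in the gas phase goes with the lower reaction energy between the separate, relaxed molecules of the two sides; in one further pair the barrier differs though the reaction energy does not.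

The next question concerns the two new bonds at the saddle point. The bond orders are of Wiberg's kind, in the IAO basis, at B3LYP-D3(BJ)/def2-SVP. In the calculation, the transition state is early in all five members. Attention goes to C9-C2, the new bond at the carbon that carries the varied group. In the two pyridyl members, C9-C2 has covered 7% of the way to its product bond order at the transition state of the 3-pyridyl member, and C9-C2 has covered 8% of the way to its product bond order at the transition state of the 2-pyridyl member. With a methylene carbon on C2, C9-C2 has covered 14% of the way to its product bond order at the transition state of the methoxymethyl member, and C9-C2 has covered 16% of the way to its product bond order at the transition state of the ethyl member. With sulfur on C2, C9-C2 has covered 10% of the way to its product bond order at the transition state of the methylthio member. Does this share of C9-C2 go along with the barrier?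

Among the five members, in every pair that differs in both, the lower barrier in electronic energy above the separated molecules at ωB97M-V/def2-TZVP//B3LYP-D3(BJ)/def2-SVP in the gas phase goes with the smaller share of its change in bond order that C9-C2 has made at the transition state; in three further pairs the barrier differs though that share does not.

One further quantity remains, the evenness of the two new bonds. In rising order of the synchronicity at the transition state: the 2-pyridyl member, 0.53, and the 3-pyridyl member, 0.56, about the same; the methylthio member, 0.70; the methoxymethyl member, 0.79, and the ethyl member, 0.81, about the same.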